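Start at the reacting atoms: in `CC[CH:6]=[N+:3]=[N-:2]`, C6 carries an ethyl group and one hydrogen, and in `CN(C)[CH:4]=[CH2:7]`, C4 carries a dimethylamino group and one hydrogen, while C7 is a methylene end. The product side is `CC[C@@H:6]1[N:3]=[N:2][CH2:7][C@H:4]1N(C)C`.

The step drawn here, read from left to right, is a 1,3-dipolar cycloaddition of a diazo compound to an alkene.

Notes on the drawing: on the diazo side, C6 is doubly bonded to N3, and N3 is doubly bonded to the end nitrogen N2, with a formal plus on N3 and a formal minus on N2. In the alkene, C4 and C7 share the double bond, and the amine nitrogen is attached directly to C4. The product is one molecule built on a five-membered ring of C6, N3, N2, C7 and C4. Two bonds are new: C6-C4 forms between the two substituted carbons, and N2-C7 forms between the end nitrogen and the methylene end. On the diazo side, C6-N3 drops to a single bond; on the alkene side, C4-C7 drops to a single bond. In the ring, N3 and N2 are joined by a double bond and carry no formal charge. C6 and C4 are both stereocentres as drawn.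

The energies are electronic, in the gas phase; by reaction energy is meant the difference between the separate, relaxed molecules of the two sides; only the level of the energy changes: the geometries are those of B3LYP-D3(BJ)/def2-SVP. For this step the calculation gives a reaction energy of -28.0 kcal/mol at B3LYP-D3(BJ)/def2-SVP and of -35.4 kcal/mol at ωB97M-V/def2-TZVP: a shift of -7.4 kcal/mol. Within the class, over 719 counted steps, shifts run from -7.4 kcal/mol to -4.4 kcal/mol in eight cases of ten, with a median of -5.9 kcal/mol; this step is among those counted and lies at the lower end of that span. Given a further step of the class, take 5.9 kcal/mol off its reaction energy at B3LYP-D3(BJ)/def2-SVP to estimate the one at ωB97M-V/def2-TZVP, usually to within 1.5 kcal/mol, that span's farthest reach from its median; that margin is on the change of level alone. Applied to this step, the rule turns -28.0 kcal/mol into -33.9 kcal/mol (less 5.9 kcal/mol); at ωB97M-V/def2-TZVP the calculation gives -35.4 kcal/mol, 1.5 kcal/mol away, inside the margin.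

How often such an estimate holds was counted on some computed cases of the class; for further cases it may hold less often.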